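The reactant `C=C[C:8]1([C:7]#N)[NH:9][CH:3]1N` is drawn as a three-membered ring made of C8, N9 and C3. C8 bears a vinyl group and a cyano group whose carbon is C7; C3 bears an amino group and a hydrogen; N9 carries one hydrogen. The product `[H]/[N:9]=[C:8](/C=C)[CH:3](N)[C:7]#N` is an open chain. In it the cyano carbon C7 is attached to C3, and C8 is joined to N9 by a double bond while keeping its vinyl group.

Reading one drawing against the other gives the list of changes. C3-N9 breaks, which opens the ring. C8-C7 breaks, and C3-C7 forms, so the cyano group passes from one ring carbon to its neighbour. C8-N9 rises to a double bond. The reacting atoms C3, C7, C8 and N9 form a ring of four atoms at the transition state. The whole reaction is `C=C[C:8]1([C:7]#N)[NH:9][CH:3]1N>>[H]/[N:9]=[C:8](/C=C)[CH:3](N)[C:7]#N`.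

Three bonds are made or broken in a single step, and the question is which of them has come how far at the saddle point. For the wording that follows, the bond orders are of Wiberg's kind, in the IAO basis, at B3LYP-D3(BJ)/def2-SVP. Between the two bonds that break, at the transition state, C3-N9 is further along than C8-C7. For the new bond, at the transition state, C3-C7 is less advanced than C8-C7. On the path as a whole, this is a central transition state.

How high is the climb? As a convention, energies are given in electronic energy at ωB97M-V/def2-TZVP//B3LYP-D3(BJ)/def2-SVP in the gas phase, unless something else is named, and a barrier is counted from the minimum at the reactant end of the path. For this rearrangement the calculation finds a barrier of 57.7 kcal/mol in electronic energy above the minimum at the reactant end of the path at ωB97M-V/def2-TZVP//B3LYP-D3(BJ)/def2-SVP in the gas phase. Across the step it gives a reaction energy of -10.4 kcal/mol in electronic energy between the minima at the two ends of the path at ωB97M-V/def2-TZVP//B3LYP-D3(BJ)/def2-SVP in the gas phase.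

What could have been said of this barrier beforehand, from related reactions alone?

What makes these reactions one class: C3-C7 forms, C8-C7 and C3-N9 break, and C8-N9 changes its bond order; one reactant molecule; the RGD1 data set, computed anew at B3LYP-D3(BJ)/def2-SVP. Nothing else is shared by rule. The numbers of the class are counted over 31 of the reactions of this class from the RGD1 data set that we have computed anew, each with a path of our own that joins its two ends.

The anchor is a median barrier of the class of 84.1 kcal/mol in electronic energy above the minimum at the reactant end of the path. The spread around it is marked by a 10th-percentile barrier of the class of 68.0 kcal/mol and by a 90th-percentile barrier of the class of 101.0 kcal/mol. Applied to the present case, the class card's estimate of 84.9 kcal/mol for the barrier in electronic energy above the minimum at the reactant end of the path at ωB97M-V/def2-TZVP//B3LYP-D3(BJ)/def2-SVP in the gas phase, made without this reaction, came out 27.2 kcal/mol too high. The reliability of the procedure is gauged by a mean absolute error of 12.4 kcal/mol for the card's own estimate of the barrier in electronic energy (the median of the other members), each member left out in turn.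

The same test can be put to the geometry. Where do the three bonds stand at the saddle point, and where did the card place them? Among the related transition states one finds a 10th-percentile C3-C7 length of 1.68 Å at the transition states of the class, a median C3-N9 length of 1.60 Å and a 10th-percentile C3-N9 length of 1.50 Å. The optimised saddle point of this reaction has C3-C7 at 2.44 Å and C8-C7 at 1.98 Å and C3-N9 at 2.28 Å at the transition state. For the new bond, the class card's estimate of 1.95 Å for C3-C7 at the transition state, made without this reaction, came out 0.49 Å too short. For the bond that releases the cyano group, the class card's estimate of 2.12 Å for C8-C7 at the transition state, made without this reaction, came out 0.14 Å too long. For the ring bond that opens, the class card's estimate of 1.59 Å for C3-N9 at the transition state, made without this reaction, came out 0.69 Å too short.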